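Here is what the forecaster saw, and I begin there too: `C[C@](Oc1ccccc1)([N@@H+:7]1C[C@@H](n2cc(-c3ccc4nc(N)sc4n3)nn2)C[C@H]1C(=O)Nc1ccc(Br)cc1)[O-:2].[c:4]1(cccc[nH:1]1)=[O:8]>>c1c(NC([C@@H]2C[C@H](n3cc(-c4ccc5c(n4)sc(N)n5)nn3)C[N:7]2[C@@](Oc2ccccc2)(C)[OH:2])=O)ccc(c1)Br.[OH:8][c:4]1cccc[n:1]1`. The forecaster thought at once of the pyridone as a bridge between the two charged sites of the substrate. It reasoned that H1 should go to O2 while O8 should take H7 from N7.

I read the drawing for myself. N7 sits in a five-membered ring and carries H7 and a positive charge. O2 carries a negative charge. Both hang on one carbon, which also bears a methyl group and a phenoxy group. In the pyridone, N1 carries H1, and C4 is double-bonded to O8. Two bonds break: N7-H7 and N1-H1. Two bonds form: O2-H1 and H7-O8.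

Now the forecaster's reasoning toward a barrier. The forecaster reasoned that charge separation over so short a distance should be very costly in the gas phase, though it was mistaken to blame the short distance, since keeping opposite charges close lowers the cost. It argued that collapsing the substrate to neutral species should release a lot of energy, even with the tautomer penalty paid. The forecaster judged that little heavy-atom motion would be needed. It expected a low barrier on those grounds.

Now its reasoning toward the lengths. The forecaster assumed that the alkoxide would be the driving force. It expected H1 to move first and to sit near the midpoint between N1 and O2 in the transition state. That transfer should make O8 more basic, and only then should O8 strip H7. The forecaster pictured N7-H7 as only moderately stretched at the transition state, with the strong contact to O8 helping.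

I commit to that account and turn to the calculation. The step is a proton relay via 2-pyridone which converts a zwitterionic tetrahedral adduct into the neutral form. OrbMol v2 (a neural network potential) produced the energies and coordinates. Energies come next: the measure is gas-phase electronic energy, from the minimum on the reactant side; at the reactant end the molecules form one complex.

The height comes first. The step has a barrier of 6.3 kcal/mol. The blind guess of 2.5 kcal/mol for the barrier was 3.8 kcal/mol too low. Now the balance of the whole step: it is a reaction energy that comes to -4.3 kcal/mol between the two end minima, with the products together as one complex. The barrier is counted from one conformer and arrangement of the partners, and a lower one is not ruled out.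

I move on to the bonds. The Wiberg bond orders come from GFN2-xTB. Now the two bonds that form. H7-O8 in the transition state, 1.39 Å, is longer than O2-H1, 1.19 Å. Their orders stand at a bond order of 0.48 for O2-H1 at the saddle point and a bond order of 0.26 for H7-O8. The ring's O8-C4 shows a bond order of 1.36 for O8-C4. The two new bonds have their counterparts in the product, with O2-H1 measuring 0.99 Å at the product end of the path and H7-O8 measuring 0.99 Å in the path's last minimum.

N7-H7 comes up next. I begin with N7-H7 measuring 1.05 Å at the start of the path. Next to that stands N7-H7 measuring 1.14 Å at the transition state. The guess of 1.12 Å for N7-H7 ended up 0.02 Å too short. Its order is a bond order of 0.62 for N7-H7.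

That leaves N1-H1. Its order is a bond order of 0.39 for N1-H1. In the pyridone I begin with N1-H1 at 1.03 Å at the reactant end of the path. Next to that stands N1-H1 measuring 1.32 Å at the saddle point. The guess of 1.30 Å for N1-H1 turned out 0.02 Å too short. The potential stands in for ωB97M-V/def2-TZVPD. The energy of the saddle point was lowered by three tenths of a kcal/mol, a shift fitted to DFT on like steps. Zero-point energy is missing from the electronic energies, and a hydrogen moves in this step. Not drawn is a hydrogen bond at the start, from a hydrogen on nitrogen of the substrate to O2.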